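How high is the barrier of the step below, when one saddle point can be quoted as several correct numbers?

The step is drawn as `c12ccc(Nc3ncnc([c:4]3[O-:6])-c3ccc(C)cc3)cc1onc2N.C[CH2:1][Br:3]>>c1(C)ccc(cc1)-c1[c:4]([O:6][CH2:1]C)c(Nc2cc3onc(c3cc2)N)ncn1.[Br-:3]`. In the substrate, O6 carries the formal negative charge and is bonded to C4, a ring carbon whose two ring neighbours carry a methylphenyl group and an amine nitrogen that links to the fused bicyclic group. In the bromoethane, C1 carries a methyl group, two hydrogens and Br3. Across the arrow, O6-C1 forms and C1-Br3 breaks, and Br3 leaves as bromide. The step is a substitution of halide by an aryloxide.

What is open here? How high does the saddle point of this step stand, in which kind of energy, and above which zero?

One convention comes first: the measure is gas-phase electronic energy, from the separated molecules, if nothing else is said. The neural network potential OrbMol v2 provided the energies and structures. In the calculation this step has an 8.6 kcal/mol barrier, in electronic energy, above the separate molecules. The path started from one starting conformer.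

The kind of energy comes next. Beside the electronic energy stands one further kind here, free energy with its low modes treated after Grimme. That treatment places each vibration between an oscillator and a free rotor, and the softer the vibration, the closer it stands to the rotor. The same saddle point carries a 21.6 kcal/mol barrier, in free energy (298 K and 1 atm, Grimme's treatment of low modes), above the separated molecules. The barrier from the isolated molecules goes up by 13.0 kcal/mol as free energy replaces electronic energy.

The remaining question is the zero. With two partners, which zeros exist? The separate molecules are one, and the minimum that the two partners form together is the other. With that second zero, this step has an 18.6 kcal/mol barrier, in electronic energy, above the complex of the two partners. The electronic barrier is 10.0 kcal/mol higher from the complex of the two partners than from the separated molecules. In free energy, that second zero gives a 19.3 kcal/mol barrier, in free energy, above the complex of the two partners. The potential approximates ωB97M-V in def2-TZVPD.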